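`[CoH:4]<-1(<-[P:5](C)(C)C)(<-[C-]#[O+])(<-[C-:1]#[O+])<-[CH:2](=[CH2:6]1)NC(N1N=C(c2ccc(cc2)OC)C[C@H]1c1cccs1)=S`

The organic partner is a pyrazoline ring carrying a thiophene ring and a methoxyphenyl group, and its thiourea arm ends in a vinyl group held side-on by Co4 through C2 and C6. Here is the step, from the cobalt hydride alkene complex to the cobalt alkyl: `[CoH:4]<-1(<-[P:5](C)(C)C)(<-[C-]#[O+])(<-[C-:1]#[O+])<-[CH:2](=[CH2:6]1)NC(N1N=C(c2ccc(cc2)OC)C[C@H]1c1cccs1)=S>>[Co:4](<-[C-]#[O+])(<-[C-:1]#[O+])(<-[P:5](C)(C)C)[CH2:6][CH2:2]NC(=S)N1N=C(C[C@H]1c1cccs1)c1ccc(OC)cc1`

In the starting complex Co4 bears trimethylphosphine and two carbon monoxide ligands, and hydride H4 sits on Co4 as well. The step is a hydride shift from cobalt to the inner carbon of a bound alkene. C2-H4 forms while Co4-H4 and Co4-C2 turn into an agostic contact. The origin of both geometries and energies is OrbMol v2, a neural network potential; OrbMol v2 aims to copy ωB97M-V/def2-TZVPD, and a small network trained at that level on like steps corrected energies and geometries alike. At the start P5 stands beside H4 on Co4, and at the end it still stands beside H4.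

The forecaster had the structures, the type of step, the method and a remark on the start, but no number. The forecaster counted the hydride, the phosphine, the carbonyls and the side-on alkene, and it judged the metal electronically saturated. It reasoned that the strongly donating phosphine enriched the metal and strengthened both the alkene hold and the metal-hydride bond, with the carbonyls partly offsetting this. It also judged C2 a poor hydride acceptor, electron-rich from its nitrogen (a mistake, as that nitrogen enriches the far carbon, C6) and crowded by the thiourea arm. It expected the alkene's turn into the plane of the metal-hydrogen bond to add to the cost, and it placed the barrier a little above that of a simple alkene on a similar cobalt hydride. For the end, it reasoned that a primary alkyl on an unsaturated metal, trading the alkene hold and the hydride for a carbon-hydrogen bond and a strong Co4-C6 bond, would be only modestly downhill, with perhaps some help from an agostic or sulfur contact. It pictured a tight, early-to-central saddle point with H4 still mostly on the metal.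

The complex was computed as a singlet at all three points. Gas-phase electronic energy is meant, counted from the first minimum. The computation returns a 12.7 kcal/mol barrier. The path was followed from one initial conformer. The forecast of 13.0 kcal/mol for the barrier came out 0.3 kcal/mol too high. The end lies 3.8 kcal/mol above the start, with 8.9 kcal/mol for the reverse step. For end minus start the forecast came to -4.0 kcal/mol, 7.8 kcal/mol too low.

Follow the moving hydrogen first. At the saddle point C2-H4 is 1.66 Å, at the end 1.16 Å. For C2-H4 in the transition state the guess was 1.68 Å, 0.02 Å too long. Co4-H4 runs from 1.47 Å at the start to 1.50 Å at the saddle and to 1.75 Å at the end. On Co4-H4 in the transition structure the forecaster offered 1.54 Å, which is 0.04 Å too long.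

Then the framework around it. Co4-C2 goes from 2.07 Å through 2.11 Å in the transition state to 2.20 Å. C2-C6 is 1.40 Å at the start, 1.41 Å at the saddle and 1.50 Å at the end. Co4-C6 is 2.02 Å in the transition state and 1.95 Å at the end. One carbonyl gives a further reading. At the start Co4-C1 is 1.80 Å, at the transition state 1.76 Å, at the end 1.76 Å. At the saddle point the angle Co4-H4-C2 comes to 84°, and at the saddle point the angle C6-Co4-H4 comes to 86°. At the start the alkene lies across the line from Co4 to H4, and at the transition state it is still partly turned. Though it is not drawn, at the end H4 and C2 are still held by Co4, an agostic contact.

Last, the caveats for these notes. Zero-point energy is left out of the electronic energies, while a hydrogen moves in this step. Forms with the ligands rearranged were not computed. No other reactive group of the molecule was examined. The calculation did not choose which carbon ends on cobalt; the drawing set it.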